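The drawing already says much: `C[C:3](=[CH2:4])[C:7](F)=[CH2:6].FC[CH:2]=[O:1]>>C[C:3]1=[C:7](F)[CH2:6][O:1][C@H:2](CF)[CH2:4]1`. The diene is `[CH2:4]=[C:3](C)[C:7](=[CH2:6])F`, with a methyl group on C3, a fluorine on C7, and the methylene ends C4 and C6. The aldehyde brings its carbonyl carbon C2 and its oxygen O1. Two bonds form, C4-C2 and C6-O1, and a six-membered ring closes. C3-C7 rises to a double bond. C4-C3 drops to a single bond, C7-C6 drops to a single bond, and C2-O1 drops to a single bond.

What is changed between the two members? In the fluoro aldehyde `[O:1]=[CH:2]CF`, a fluorine stands on the carbon next to C2. In `O=CCC1OCCO1`, that same carbon carries a 1,3-dioxolan-2-yl ring. Each group stands next to a reacting atom, and the diene is the same in both members.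

What might this change do? The forecaster reasoned that the electrophilicity of the carbonyl would mainly set the rate. The fluorine was expected to pull electron density through the bonds and make C2 more receptive to C4. The forecaster expected the two oxygens of the ring to withdraw density more weakly. The forecaster thought the ring would also take up more room beside the diene. The forecaster concluded that the fluoro member should have the lower barrier, and it guessed the size of the gap.

The level is ωB97M-V/def2-TZVP//B3LYP-D3(BJ)/def2-SVP in the gas phase, the energies are given in electronic energy and a barrier is counted from the separated molecules, unless something else is named. As to the two barriers, the blind forecast that the fluoro member would have the lower barrier holds: the barrier in electronic energy above the separated molecules at ωB97M-V/def2-TZVP//B3LYP-D3(BJ)/def2-SVP in the gas phase for the fluoro member, 23.9 kcal/mol, is lower than that for the 1,3-dioxolan-2-yl member, 29.0 kcal/mol. On the size of the gap, the blind forecast of 1.5 kcal/mol for the gap by which the fluoro member would lie below the other, both barriers taken in electronic energy above the separated molecules at ωB97M-V/def2-TZVP//B3LYP-D3(BJ)/def2-SVP in the gas phase, came out 3.6 kcal/mol too small.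

What does the change of group do to the barrier, read from one member to the other? The barrier in electronic energy above the separated molecules at ωB97M-V/def2-TZVP//B3LYP-D3(BJ)/def2-SVP in the gas phase of the 1,3-dioxolan-2-yl member lies 5.1 kcal/mol above that of the fluoro member.

How do the transition states look? In each member the path is endo, and the reacting atoms form a ring of six atoms. By bond order is meant the Wiberg bond order in the IAO basis, by charge the IAO charge, at B3LYP-D3(BJ)/def2-SVP. The changed group stands next to C2. The bond to ask about next is therefore the one that ends on that atom, C4-C2, set against its partner C6-O1. In the calculation, C4-C2 is further along than C6-O1 at the transition state of the fluoro member. Likewise, at the transition state of the 1,3-dioxolan-2-yl member, C4-C2 is further along than C6-O1.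

Where on the path do these saddle points stand? The transition state is central in both members.

And the progress of the bonds, the charges on the reacting atoms and the evenness of the change? The two members are about the same in the mean share of their change in bond order that the two forming bonds have made, the charge on C4, the charge on C6, the charge on C2, the charge on O1 and the synchronicity, all at the transition state.

Where does the step end? The products are `CC1=C(F)CO[C@H](CF)C1` and `CC1=C(F)CO[C@H](CC2OCCO2)C1`, each with its new six-membered ring. At that end of the path, the reaction energy in electronic energy between the separate, relaxed molecules of the two sides at ωB97M-V/def2-TZVP//B3LYP-D3(BJ)/def2-SVP in the gas phase for the fluoro member, -29.1 kcal/mol, and that for the 1,3-dioxolan-2-yl member, -28.2 kcal/mol, are about the same.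

Read with the method that produced the geometries, the barrier in electronic energy above the separated molecules at B3LYP-D3(BJ)/def2-SVP in the gas phase for the fluoro member, 16.7 kcal/mol, is lower than that for the 1,3-dioxolan-2-yl member, 22.1 kcal/mol.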